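`C=C[N:8]=[N+:1]=[N-:7].C[C:2]#[C:3]c1ccccn1`

Which bonds have to be made and which broken among N8, N1, N7, C2 and C3 in `C=C[N:8]=[N+:1]=[N-:7].C[C:2]#[C:3]c1ccccn1>>C=C[n:8]1[n:1][n:7][c:3](-c2ccccn2)[c:2]1C`?

The step drawn here, read from left to right, is a 1,3-dipolar cycloaddition of an azide to an alkyne.

Which molecules stand on the left? The first is the azide `C=C[N:8]=[N+:1]=[N-:7]`, with a chain of three nitrogens, N8, N1 and N7. N1 carries a formal positive charge and N7 a formal negative charge. The second is the alkyne `C[C:2]#[C:3]c1ccccn1`, whose triple bond joins C2 and C3.

What stands on the right? The product `C=C[n:8]1[n:1][n:7][c:3](-c2ccccn2)[c:2]1C` is one molecule, a triazole. Its five-membered ring runs through N8, N1, N7, C3 and C2, and closes from C2 back to N8.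

Which bonds are new, and which are gone? Two bonds form: N8-C2 and N7-C3. The triple bond between C2 and C3 is gone, and C2-C3 is a ring bond in the product. The two double bonds of the azide chain are gone as well, and N8-N1 and N1-N7 are ring bonds. The formal charges on N1 and N7 are also gone.

What sits at the reacting atoms? N7 carries no substituent. N8 carries a vinyl group, C2 a methyl group, and C3 a pyridine ring, bonded through the ring carbon next to the ring nitrogen.

Both levels are run on one set of geometries, from B3LYP-D3(BJ)/def2-SVP; each reaction energy is taken between the separate, relaxed molecules of the two sides; electronic energies in the gas phase are used throughout.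

For this step the calculation gives a reaction energy of -68.7 kcal/mol at B3LYP/def2-SVP and of -76.0 kcal/mol at B3LYP-D3(BJ)/def2-SVP: a shift of -7.3 kcal/mol.

In this class, with 427 steps counted, shifts run from -8.2 kcal/mol to -5.3 kcal/mol in eight cases of ten, with a median of -6.7 kcal/mol; among those counted, this step lies inside that span.

For a further step in this class, its reaction energy at B3LYP/def2-SVP less 6.7 kcal/mol stands for the one at B3LYP-D3(BJ)/def2-SVP, with a margin of 1.5 kcal/mol (how far that span reaches from its median); what the margin covers is the shift's spread among the counted steps, not the error of either level.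

Worked on this step, -68.7 kcal/mol less 6.7 kcal/mol makes -75.4 kcal/mol; at B3LYP-D3(BJ)/def2-SVP the calculation gives -76.0 kcal/mol, 0.6 kcal/mol away, inside the margin.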